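Start at the far end of `C[C:10]([c:3]1ccc(-c2cccc(C#N)c2)c[cH:1]1)([N:4]([CH2:9][C:5]([NH:6]c1cc(Cl)cc(Cl)c1)=[O:7])[C:11](CN1CCCC1)=[O:2])[CH3:8]`, case A: a nitrile sits on a benzene ring, and that ring joins a second benzene ring, whose C3 carries C10. C10 holds two methyl groups, one of them C8, and joins N4. From N4 one arm runs through the methylene C9 to the carbonyl carbon C5 with O7, then to a nitrogen holding H6 and a dichlorophenyl ring. The other neighbour of N4 is C11, with carbonyl oxygen O2 and a methylene leading to a pyrrolidine ring.

The second drawing is `C[C:14](=[O:13])[N:15]([CH2:16][c:12]1ncnc2c1ncn2[C@@H]1O[C@H](CO)[C@@H](O)[C@H]1O)[CH:17]1CCCCC1`, case B: a purine carrying a ribose ring, with its C12 joined to the methylene C16, which leads to N15. N15 also holds C17, a member of a cyclohexane ring, and C14, an acetyl carbon with O13 and a methyl group.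

The origin of energies and structures is a neural network potential named OrbMol v2. Both moving parts put a carbonyl carbon on a nitrogen bearing a methylene and one further carbon. In each the step is a rotation around the bond from carbon to nitrogen of a tertiary amide. At the axis they differ in two ways: C10 is a carbon without hydrogen and outside any ring, whereas C17 is a ring carbon with one hydrogen, and C11 carries a pyrrolidine-bearing methylene, whereas C14 carries a methyl group.

Case A first. C9 and C10 of case A trade places: C9 is on the side of O2 before the turn, C10 after the turn. The dihedral angle O2-C11-N4-C10 of case A reads 75° at the transition state, against about 165° before the turn and about 5° after the turn. At the transition state C9 and C10 of case A straddle the carbonyl plane and lean toward O2. C11-N4 of case A moves from 1.37 Å through 1.44 Å at the saddle point to 1.38 Å. C11-O2 of case A goes from 1.23 Å before the turn to 1.21 Å at the transition state and to 1.21 Å after the turn. Before the turn the sum of the three bond angles at N4 of case A is 358°, at the saddle point about 350°, after the turn 360°. Now look at the arm through C9. H6···O2 of case A reads 1.9 Å at the transition state, against 1.9 Å before the turn and 3.3 Å after the turn. The group joined through C9-C5 of case A turns as well. Before the turn the dihedral angle N4-C9-C5-O7 of case A is about 105°, at the transition state 127°, after the turn about 165°. A turn about C10-C3 of case A comes with the motion. The dihedral angle C8-C10-C3-C1 of case A reads 27° in the transition structure, against about -15° before the turn and about -15° after the turn.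

On to case B. C17 and C16 of case B trade places: C17 is on the side of O13 before the turn, C16 after the turn. At the transition state C14-N15 of case B comes to 1.44 Å; it is 1.38 Å before the turn and 1.37 Å after the turn. C16-C12 of case B turns as well on the way. A turn about N15-C17 of case B comes with the motion.

Energies last. Numbers mean gas-phase electronic energy, measured from the starting minimum. The turn demands a climb of 12.9 kcal/mol to the saddle point for case A, and the same motion takes a barrier of 20.5 kcal/mol for case B. Each barrier comes from one starting conformer only. Counted from the start, the final form of case A is 3.6 kcal/mol higher. That leaves a return barrier of case A of 9.3 kcal/mol. End minus start of case B comes to 0.4 kcal/mol, and the two count as level. Case B has the higher barrier, 7.6 kcal/mol above that of case A. Keep both drawings in view when reading that gap. The molecules differ in more than the groups beside the axis. The purine and the dichlorophenyl arm belong to that account. One saddle point was computed in each molecule, and more may exist. One note on where the numbers come from. The potential mimics ωB97M-V in def2-TZVPD.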